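The forecaster had the drawn structures and the list of bonds that change, and it had no number from the calculation, neither a length nor an energy. That is how a synthetic chemist meets a new substrate too: a drawing and a question.

The reaction as drawn is `Fc1c(N2C[C@@](CN[C:7](=[O:6])[O:4][C:2](C)(C)[CH3:9])(CC2)C)c(Cl)c2c(c1)c(=O)c(cn2C1CC1)C(O)=O>>C1(n2c3c(cc(c(c3Cl)N3CC[C@](CN[C:7]([OH:6])=[O:4])(C3)C)F)c(c(c2)C(O)=O)=O)CC1.[CH2:9]=[C:2](C)C`. As drawn, the step is a loss of isobutene from a tert-butyl carbamate.

Read the left side first. C7 is the carbamate carbon, with the carbonyl oxygen O6, the nitrogen and O4 on it. O4 joins C7 to C2, the tertiary carbon of the tert-butyl group. C9 is one of the three methyl carbons on C2, and H9 is one of the hydrogens on C9. On the right side the former H9 sits on O6, and the tert-butyl group has left as isobutene. So O6-H9 forms, while O4-C2 and C9-H9 break. C7-O4 rises to a double bond, C7-O6 drops to a single bond and C2-C9 rises to a double bond.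

The forecaster reasoned that the tertiary carbon C2 should carry positive charge well. It expected O4-C2 to stretch heavily and to be largely broken at the transition state. The forecaster pictured an ion-pair-like transition state, with tert-butyl cation character on one side and carbamate anion character on the other. The forecaster reasoned that the nitrogen lone pair should make O6 more basic. It reasoned that O6 should take H9 from C9 as an internal base. It expected H9 to lie slightly closer to C9 than to O6 at the transition state, with C9-H9 stretched. It thought the fluoroquinolone core, the pyrrolidine ring and the quaternary centre too remote to matter much. The forecaster reasoned that the gas phase would offer the separated charges no help, and it thought this should weigh on the barrier.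

Now the calculation. Behind the structures and energies stands OrbMol v2, a neural network potential. The potential was built to copy ωB97M-V/def2-TZVPD. The electronic energies were corrected by a small network taught on related steps at the potential's target DFT level. Numbers mean gas-phase electronic energy, counted from the reactant-side minimum.

For this step the computation yields a barrier that comes to 42.0 kcal/mol. The blind guess of 40.0 kcal/mol for the barrier ended up 2.0 kcal/mol too low. Next comes an energy of reaction of 10.7 kcal/mol from start to end of the path, with the products still together as one complex. The barrier comes from one starting conformer.

Then the bonds. GFN2-xTB provided the Wiberg bond orders. The link between the carbamate and the tert-butyl group comes with a bond order of 0.21 for O4-C2 at the saddle point. Its lengths are O4-C2 at 1.47 Å at the reactant end of the path and O4-C2 at 2.19 Å in the transition state. The forecast of 2.35 Å for O4-C2 ended up 0.16 Å too long.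

Around the reacting atoms the transition state has a bond order of 1.33 for C7-O6, a bond order of 1.41 for C7-O4 and a bond order of 1.36 for C2-C9. For H9 the two bonds carry a bond order of 0.29 for O6-H9 and a bond order of 0.54 for C9-H9. The new bond O6-H9 appears as O6-H9 at 1.40 Å at the saddle point and O6-H9 at 0.98 Å at the end of the path.

That leaves the methyl group that gives up H9. Its C9-H9 bond shows a C9-H9 distance of 1.09 Å at the path's reactant end and C9-H9 at 1.26 Å in the transition state. The forecast of 1.30 Å for C9-H9 came out 0.04 Å too long. Zero-point energy is missing from the electronic energies, and a hydrogen moves in this step.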